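I start with the bonds in `C[C:1]1=[CH:5][CH:7]=[C:13](C(F)(F)F)[CH2:9][CH2:6]1.C[C:11]#[C:10]C>>C[c:1]1[cH:5][cH:7][c:13](C(F)(F)F)[cH:9][cH:6]1.C/[CH:11]=[CH:10]\C`. H9-C11 forms and H6-C10 forms. H9-C9 breaks and C6-H6 breaks. That makes two bonds formed and two broken, all of them to hydrogen. The step drawn here, read from left to right, is a transfer of two hydrogens from a cyclohexadiene to an alkyne, drawn as one step.

Now I read the ring of `C[C:1]1=[CH:5][CH:7]=[C:13](C(F)(F)F)[CH2:9][CH2:6]1`. It has six atoms. C1 carries a methyl group and C13 carries the trifluoromethyl group. C1-C5 and C7-C13 are drawn double, and C5-C7 is drawn single. C9 and C6 are the two ring carbons that each give up a hydrogen, and they are bonded to each other. On the right the same six atoms make up the ring of `C[c:1]1[cH:5][cH:7][c:13](C(F)(F)F)[cH:9][cH:6]1`, and C9-C6 gains double-bond character there. The partner `C[C:11]#[C:10]C` has C11-C10 drawn triple, with a methyl group on each end. It takes the former H9 on C11 and the former H6 on C10 and leaves as `C/[CH:11]=[CH:10]\C`, with C11-C10 drawn double.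

So what is open? How high is the saddle point between these two ends? From which starting point do I count it? What happens to that number when I keep the geometries and change the level? And where does the step land?

I need a convention for the energies: what follows is electronic energy at ωB97M-V/def2-TZVP on geometries from B3LYP-D3(BJ)/def2-SVP in the gas phase, with each barrier counted from the separated molecules, wherever nothing else is named. The calculation gives a barrier of 36.0 kcal/mol above the separated molecules, in electronic energy at ωB97M-V/def2-TZVP//B3LYP-D3(BJ)/def2-SVP in the gas phase.

The two partners also form a complex, and that minimum is a second starting point. This second count comes out as a barrier of 40.7 kcal/mol above the complex of the two partners, in electronic energy at ωB97M-V/def2-TZVP//B3LYP-D3(BJ)/def2-SVP in the gas phase. I look at the gap between the two zeros on the level of the geometries too. Counted from the complex of the two partners the barrier in electronic energy at B3LYP-D3(BJ)/def2-SVP in the gas phase is 6.7 kcal/mol higher than counted from the separated molecules. One caution: in a basis of this size each partner borrows the other's basis functions once the two are close, which lowers the complex and the transition state by a few kcal/mol against the separated molecules (basis-set superposition).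

Now I keep the geometries and change only the method. The barrier in electronic energy above the separated molecules in the gas phase, always with the saddle point and the minima on both sides as optimised at B3LYP-D3(BJ)/def2-SVP, comes to 24.5 kcal/mol at B3LYP-D3(BJ)/def2-SVP, 34.2 kcal/mol at B3LYP/6-31G(d), 34.1 kcal/mol at M06-2X/6-31G(d), 33.9 kcal/mol at ωB97X-D/def2-TZVP and 36.0 kcal/mol at ωB97M-V/def2-TZVP. I take the shifts one by one against the level that made the geometries. In electronic energy in the gas phase, the change from B3LYP-D3(BJ)/def2-SVP to B3LYP/6-31G(d)//B3LYP-D3(BJ)/def2-SVP raises the barrier, counted from the separated molecules, by 9.7 kcal/mol. Next, in electronic energy in the gas phase, the change from B3LYP-D3(BJ)/def2-SVP to M06-2X/6-31G(d)//B3LYP-D3(BJ)/def2-SVP raises the barrier, counted from the separated molecules, by 9.6 kcal/mol. Then, in electronic energy in the gas phase, the change from B3LYP-D3(BJ)/def2-SVP to ωB97X-D/def2-TZVP//B3LYP-D3(BJ)/def2-SVP raises the barrier, counted from the separated molecules, by 9.4 kcal/mol.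

My last question is where the step lands. The path closes with a -39.7 kcal/mol reaction energy between the minima at the two ends of the path, in electronic energy at ωB97M-V/def2-TZVP//B3LYP-D3(BJ)/def2-SVP in the gas phase. I also read a -42.9 kcal/mol reaction energy between the minima at the two ends of the path, in electronic energy at B3LYP-D3(BJ)/def2-SVP in the gas phase.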